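The methyl member is drawn as `C/[CH:3]=[N+:7](/C)[O-:9].C1[CH:4]=[CH:8]1>>C[C@H:3]1[N:7](C)[O:9][C@H:8]2C[C@@H:4]12`, and the 4-fluorophenyl member as `C/[N+:7]([O-:9])=[CH:3]/c1ccc(F)cc1.C1[CH:4]=[CH:8]1>>C[N:7]1[O:9][C@H:8]2C[C@H:4]2[C@H:3]1c1ccc(F)cc1`. The two reactions shown share their class: either one, taken from left to right as drawn, is a 1,3-dipolar cycloaddition of a nitrone to an alkene.

Both reactions share the alkene, a three-membered carbon ring whose double bond joins C4 and C8 and whose third ring atom is a methylene group. Both also share the nitrone core: C3 is doubly bonded to N7, N7 carries a methyl group and a formal positive charge, and O9 is bonded to N7 and carries a formal negative charge. These two separate molecules make up each left-hand side. Each right-hand side is one neutral molecule, a five-membered ring of C3, N7, O9, C8 and C4 that shares the C4-C8 bond with the three-membered ring. The new bonds on the right-hand side are C3-C4 and O9-C8. The two double bonds of the left-hand side are gone: C3-N7 drops to a single bond, and C4-C8 drops to a single bond. The one changed group stands on C3: a methyl group in the methyl member, a 4-fluorophenyl group in the 4-fluorophenyl member. On the left-hand side it sits on an atom of the C3-N7 double bond; on the right-hand side it sits on that same atom, now bonded to both N7 and C4. In the 4-fluorophenyl group the fluorine lies further off, on the ring carbon opposite the one bonded to C3.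

The four reaction energies are computed at B3LYP-D3(BJ)/def2-SVP for the gas phase; both reaction energies are defined alike: the difference between the separate, relaxed molecules of the two sides, with the left-hand side subtracted; the structures of reactants and products were optimised once, at B3LYP-D3(BJ)/def2-SVP, and their harmonic frequencies come from that level too; which member has the lower, that is the more negative, reaction energy is said only for differences above 1.0 kcal/mol; each free energy is that of ideal gases at 1 atm and 298.15 K; both reactions join two molecules into one; the entropy lost with the free motion of two molecules enters only the free energy, with a plus sign. In electronic energy the reaction energy of the methyl member is -53.8 kcal/mol and that of the 4-fluorophenyl member -49.7 kcal/mol; the two differ by 4.1 kcal/mol, with the methyl member the lower. Taken in free energy, the reaction energy is -35.5 kcal/mol in the methyl member's case and -32.3 kcal/mol in the 4-fluorophenyl member's: the methyl member is lower in reaction energy by 3.2 kcal/mol. The difference, the 4-fluorophenyl member's reaction energy less the methyl member's, is itself a reaction energy: that of a formal exchange, the 4-fluorophenyl member's reaction run forwards and the methyl member's run backwards. From electronic energy to free energy, +18.3 kcal/mol is the shift of the methyl member's reaction energy and +17.4 kcal/mol that of the 4-fluorophenyl member's; that takes the difference from +4.1 kcal/mol to +3.2 kcal/mol: a change of 0.9 kcal/mol. The count for this class covers 286 pairs built from 353 reactions: this change of the kind of energy shifts a reaction energy by 17.5 kcal/mol and the difference within a pair by 0.5 kcal/mol, median sizes; in eight pairs out of ten the difference changes by at most 1.0 kcal/mol; 195 pairs can be ranked in electronic energy, and in free energy the ranking is unchanged in 174, reversed in none and lost, as too close, in 21; that count includes this pair. On a further pair from this class, the difference in electronic energy serves as the estimate in free energy, to within 1.0 kcal/mol eight times out of ten; the ranking is kept in 174 of 195 ranked pairs; the 0.5 kcal/mol of a difference compares with 17.5 kcal/mol for a reaction energy on its own: at least double; the accuracy of the harmonic treatment is not what these counts test. Held against that rule, this pair's difference changes by 0.9 kcal/mol, within the rule's 1.0 kcal/mol; in electronic energy as in free energy, the lower reaction energy belongs to the methyl member.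

How often such an estimate holds was counted on some computed cases of the class; for further cases it may hold less often.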